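Notes to self on the fragmentation of `[H]/N=[C:4](\[C:3](=O)O)[C:6](=[O:9])[NH2:8]`. Start with what is drawn. C4 is the central carbon: it carries the imine nitrogen, the carboxylic acid carbon C3 and the amide carbon C6. C6 bears the carbonyl oxygen O9 and the amino nitrogen N8. C3 has its own carbonyl oxygen and a hydroxyl group. The products are `O=[C:3](O)[NH2:8]` and `N=[C:4]=[C:6]=[O:9]`, so N8 moves from C6 to C3 and the carbon skeleton splits at C4. In bond terms: C3-N8 forms, C3-C4 breaks, C6-N8 breaks. The atoms C3, C4, C6 and N8 are the ones that have to close up, and the reacting atoms make a ring of four atoms at the transition state. In the cumulated product C6-C4 rises to a double bond.

What would one expect from the structures alone? The forecaster reasoned that the lone pair on N8 would attack C3 as the natural opening motion. It reasoned that this attack would weaken the two bonds that have to go, so that C3-N8 would change before C3-C4. The forecaster pictured a saddle point with the new bond largely made and the two cleavages only partly done, and it expected a late transition state on those grounds. Separation of the fragments was expected as a second, distinct phase beyond the one barrier, so the path should run in two stages. On the energy, the forecaster argued that a four-centre geometry, a carbon-carbon cleavage and a high-energy cumulated product should make the step much costlier than ordinary rearrangements.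

Now the path itself. Conventions, once: unless something else is named, an energy here is an electronic energy at B3LYP-D3(BJ)/def2-SVP in the gas phase, and a barrier is counted from the minimum at the reactant end of the path; and the bond orders are of Wiberg's kind, in the IAO basis.

Look at the three bonds at a point on the reactant side of the stretch: at 24% of the stretch of the path in which the bonds change the electronic energy at B3LYP-D3(BJ)/def2-SVP in the gas phase is 52.1 kcal/mol above the minimum at the reactant end of the path, with C3-N8 at 1.93 Å (bond order 0.28), C3-C4 at 1.62 Å (0.84), C6-N8 at 1.46 Å (0.96).

Next thing to find is the top. In the calculation, the transition state lies at 54% of the stretch of the path in which the bonds change. On its position: the blind forecast that the transition state would be late does not hold: judged by how far the bond changes have come, the transition state is central.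

How high is it? The path's own top gives a barrier in electronic energy above the minimum at the reactant end of the path at B3LYP-D3(BJ)/def2-SVP in the gas phase that comes to 77.8 kcal/mol. A single-point check on the same geometry yields a barrier in electronic energy above the minimum at the reactant end of the path at ωB97M-V/def2-TZVP//B3LYP-D3(BJ)/def2-SVP in the gas phase that comes to 80.6 kcal/mol. The blind forecast of 55.0 kcal/mol for the barrier in electronic energy above the minimum at the reactant end of the path at B3LYP-D3(BJ)/def2-SVP in the gas phase came out 22.8 kcal/mol too low.

Then the question of sequence among the bonds. The halfway marks are what I have to go on: C3-N8 is half changed at 42% of the stretch of the path in which the bonds change, C3-C4 is half changed at 49% of that stretch, and C6-N8 is half changed at 54% of that stretch. As for the sequence, the blind forecast that C3-N8 would change before C3-C4 along the path has the numbers leaning in its favour: the halfway marks put C3-N8 ahead, though it does not lead by enough on every measure for a firm call.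

Past the top, check where the carbamic acid fragment and the cumulated fragment stand relative to each other, again through the same three bonds: at 75% of the stretch of the path in which the bonds change the electronic energy at B3LYP-D3(BJ)/def2-SVP in the gas phase is 68.4 kcal/mol above the minimum at the reactant end of the path, with C3-N8 at 1.42 Å (bond order 1.00), C3-C4 at 2.44 Å (0.06), C6-N8 at 1.98 Å (0.31).

Last item, the overall shape of the path: the blind forecast that the path would run in two stages does not hold: the path has a single stage.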